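Notes to self on one saddle point at several levels. On the left stand two molecules, `C[Se:9]c1ccco1` and `C[C:2](=[O:8])[O:1][OH:4]`. Se9 carries a methyl group and a furan ring, bonded through the ring carbon next to the ring oxygen. In the other partner, O4 is the outer oxygen of the peroxide link and carries H4, while O1 is the inner oxygen, bonded to C2. C2 also carries a methyl group and the carbonyl oxygen O8.

The whole step as drawn is `C[Se:9]c1ccco1.C[C:2](=[O:8])[O:1][OH:4]>>C[Se@@:9](c1ccco1)=[O:4].C[C:2]([OH:8])=[O:1]`. Reading across, Se9-O4 forms and O4-O1 breaks. O4-H4 breaks and H4-O8 forms. On the acid side, C2-O8 drops to a single bond and O1-C2 gains double-bond character. As drawn, from left to right, this step is an oxidation of a selenide to the selenoxide by a peracid.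

The saddle point and the minima on both sides were optimised at B3LYP-D3(BJ)/def2-SVP in the gas phase, and each other level here is a single point on those geometries. What does each of those levels do to the barrier of this step, and in which direction? How high does the barrier then stand at each one? What follows is electronic energy at B3LYP-D3(BJ)/def2-SVP in the gas phase wherever nothing else is named, with each barrier counted from the complex of the two partners.

Shifts come first. Two of the other levels share their basis set with the geometry's own level, and I take those to begin with. Set against B3LYP-D3(BJ)/def2-SVP, B3LYP/def2-SVP//B3LYP-D3(BJ)/def2-SVP lowers the barrier, counted from the complex of the two partners, by 3.5 kcal/mol, both in electronic energy in the gas phase. Staying with that basis set, set against B3LYP-D3(BJ)/def2-SVP, ωB97X-D/def2-SVP//B3LYP-D3(BJ)/def2-SVP raises the barrier, counted from the complex of the two partners, by 9.6 kcal/mol, both in electronic energy in the gas phase. The remaining level has a different basis set as well as a different name for its functional, and for this one, set against B3LYP-D3(BJ)/def2-SVP, M06-2X/def2-TZVP//B3LYP-D3(BJ)/def2-SVP raises the barrier, counted from the complex of the two partners, by 10.8 kcal/mol, both in electronic energy in the gas phase.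

Now the barriers themselves, in the same order, starting from the reference for all three shifts. The oxygen transfer to Se9 carries a 15.0 kcal/mol barrier in electronic energy above the complex of the two partners at B3LYP-D3(BJ)/def2-SVP in the gas phase. The first single point gives the step an 11.5 kcal/mol barrier in electronic energy above the complex of the two partners at B3LYP/def2-SVP//B3LYP-D3(BJ)/def2-SVP in the gas phase. Next comes a 24.6 kcal/mol barrier in electronic energy above the complex of the two partners at ωB97X-D/def2-SVP//B3LYP-D3(BJ)/def2-SVP in the gas phase. The third single point puts the step at a 25.8 kcal/mol barrier in electronic energy above the complex of the two partners at M06-2X/def2-TZVP//B3LYP-D3(BJ)/def2-SVP in the gas phase.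

One more question for later reference: what separates the two ends of the path, with the selenoxide and the acid on the right? The reference entry is a reaction energy of -34.6 kcal/mol in electronic energy between the minima at the two ends of the path at B3LYP-D3(BJ)/def2-SVP in the gas phase. Beside it stands a reaction energy of -36.1 kcal/mol in electronic energy between the minima at the two ends of the path at B3LYP/def2-SVP//B3LYP-D3(BJ)/def2-SVP in the gas phase. Next comes a reaction energy of -34.0 kcal/mol in electronic energy between the minima at the two ends of the path at ωB97X-D/def2-SVP//B3LYP-D3(BJ)/def2-SVP in the gas phase. The entry for the third single point is a reaction energy of -37.1 kcal/mol in electronic energy between the minima at the two ends of the path at M06-2X/def2-TZVP//B3LYP-D3(BJ)/def2-SVP in the gas phase. M06-2X/def2-TZVP puts the barriers of this class too high, and here B3LYP-D3(BJ)/def2-SVP happens to be the better guide: in the gas phase it gives this step an electronic barrier of 15.0 kcal/mol above the complex of the two partners.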